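Take the two dienes `[CH2:6]=[CH:2][CH:8]=[CH2:3]` and `[CH2:3]=[CH:8]/[CH:2]=[CH:6]/[N+](=O)[O-]`: the end carbon C6 bears only hydrogen in one and a nitro group in the other. The aldehyde is the same in both, `[O:9]=[CH:1]Cc1ccncc1`, with a pyridylmethyl group on its carbonyl carbon C1. The hydrogen member runs as `[CH2:6]=[CH:2][CH:8]=[CH2:3].c1cc(C[CH:1]=[O:9])ccn1>>c1cc(C[C@@H:1]2[CH2:6][CH:2]=[CH:8][CH2:3][O:9]2)ccn1`. Two bonds form, C6-C1 and C3-O9, and a six-membered ring closes with one oxygen in it. C2-C8 rises to a double bond, while C1-O9, C6-C2 and C8-C3 each drop to a single bond. The nitro group thus stands directly on an atom that gains a bond.

From these structures the forecaster reasoned that the diene would push electron density into the carbonyl carbon C1. The forecaster argued that C6 would have to do that pushing. It expected the nitro group to drain electron density from C6. The forecaster judged that an electron-poor carbon meeting an electron-poor carbon would be the wrong pairing. The forecaster expected the hydrogen member to have the lower barrier, with a clear gap to the nitro member.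

Unless something else is named, barriers are counted from the separated molecules and given in electronic energy, in the gas phase, at ωB97M-V/def2-TZVP//B3LYP-D3(BJ)/def2-SVP. The blind forecast that the hydrogen member would have the lower barrier does not hold: the barrier in electronic energy above the separated molecules at ωB97M-V/def2-TZVP//B3LYP-D3(BJ)/def2-SVP in the gas phase for the nitro member, 20.7 kcal/mol, is lower than that for the hydrogen member, 24.4 kcal/mol. On the size of the gap, the blind forecast of 5.0 kcal/mol for the gap by which the hydrogen member would lie below the other, both barriers taken in electronic energy above the separated molecules at ωB97M-V/def2-TZVP//B3LYP-D3(BJ)/def2-SVP in the gas phase, came out 8.7 kcal/mol too large. The barrier in electronic energy above the separated molecules at ωB97M-V/def2-TZVP//B3LYP-D3(BJ)/def2-SVP in the gas phase of the nitro member lies 3.7 kcal/mol below that of the hydrogen member.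

Now for the two transition states. Bond orders are Wiberg bond orders in the IAO basis and charges are IAO charges, at B3LYP-D3(BJ)/def2-SVP. The nitro group sits on C6. The bond to ask about now is C6-C1, and the share of its change in bond order that C6-C1 has made at the transition state of the nitro member, 41%, is smaller than that at the transition state of the hydrogen member, 47%. Then comes the other new bond, where the share of its change in bond order that C3-O9 has made at the transition state of the nitro member, 42%, is larger than that at the transition state of the hydrogen member, 36%. Within the nitro member, C3-O9 and C6-C1 are about equally far along at the transition state of the nitro member. Along the path, the transition state is central in both members.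

The atoms of the new bonds come next. On C6, the atom bearing the nitro group, the charge on C6 at the transition state of the nitro member, -0.14 e, is more positive than that at the transition state of the hydrogen member, -0.30 e. On the aldehyde carbon, the charge on C1 at the transition state of the hydrogen member, 0.17 e, and that at the transition state of the nitro member, 0.18 e, are about the same. At the aldehyde oxygen, the charge on O9 at the transition state of the nitro member, -0.41 e, is more positive than that at the transition state of the hydrogen member, -0.45 e, and at the other diene end, the charge on C3 at the transition state of the nitro member, -0.09 e, is more positive than that at the transition state of the hydrogen member, -0.12 e.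

At the end of the step stand the two rings, and the reaction energy in electronic energy between the separate, relaxed molecules of the two sides at ωB97M-V/def2-TZVP//B3LYP-D3(BJ)/def2-SVP in the gas phase for the hydrogen member, -29.0 kcal/mol, and that for the nitro member, -29.4 kcal/mol, are about the same. For the method that supplied the geometries, the barrier in electronic energy above the separated molecules at B3LYP-D3(BJ)/def2-SVP in the gas phase for the hydrogen member, 18.5 kcal/mol, is higher than that for the nitro member, 13.9 kcal/mol.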